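Look at the groups in `CC[C:1](/[CH:6]=[N:5]/c1ccccc1)=[N+:7]=[N-:4]>>CC[c:1]1[cH:6][n:5](-c2ccccc2)[n:4][n:7]1`: an ethyl group sits on C1, a phenyl group sits on N5, and C6 carries one hydrogen. As drawn, from left to right, this step is a ring closure of an alpha-diazoimine to a 1,2,3-triazole.

What is the reactant? It is an open molecule with a diazo unit on C1: N7 is bonded to C1, and N4 stands at the end of the unit. N7 carries a formal positive charge and N4 a formal negative charge. C1 is joined to C6, and C6 is double-bonded to the imine nitrogen N5. You can trace a chain of five atoms, running from N4 through N7, C1 and C6 to N5.

Which atoms have to meet? The two ends of that chain, N4 and N5. N5-N4 forms, the one new bond of the step. N5-C6 and C1-N7 drop to single bonds, and C6-C1 rises to a double bond.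

What is new in the product? It is a neutral five-membered ring of C1, C6, N5, N4 and N7, in which N5 now bears three single bonds: to its phenyl group, to C6 and to N4.

In the steps of this class one molecule passes through the saddle point; either barrier is a height above the minimum at the reactant end of the path; energies, harmonic frequencies and geometries are from B3LYP-D3(BJ)/def2-SVP, gas phase. To the electronic barrier is added the change in zero-point energy, the energy that a molecule's vibrations keep even at absolute zero. The correction of -0.2 kcal/mol carries this step's electronic barrier, 6.9 kcal/mol, to the barrier with zero-point energy, 6.7 kcal/mol. Four in five of 39 counted steps of the class show a correction from -0.3 kcal/mol to -0.1 kcal/mol, median -0.2 kcal/mol; this step's correction lies inside that range. An estimate for a further step of the class: its electronic barrier with 0.2 kcal/mol taken off, give or take 0.1 kcal/mol; at least four counted steps in five bear that out. On this step the rule predicts 6.7 kcal/mol, the calculation finds 6.7 kcal/mol, 0.0 kcal/mol away, inside the margin.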